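Question: how does the cyano group of `[H]/[N:6]=[C:4](\O)[C:8](=C)[C:1]#N` move from carbon to nitrogen to give `C=C=C(O)NC#N`, where along the path does the transition state lie, and how high is the barrier?

Start with the structures as drawn. C8 is a vinyl carbon that carries three things: a terminal methylene group through a double bond, the cyano group through C1, and the carbon C4. C4 bears a hydroxyl group and is doubly bonded to N6, which carries one hydrogen. In the labelled form the step is `[H]/[N:6]=[C:4](\O)[C:8](=C)[C:1]#N>>C=[C:8]=[C:4](O)[NH:6][C:1]#N`. The bond N6-C1 forms and the bond C8-C1 breaks. C4-C8 rises to a double bond, so C8 ends up as the middle carbon of an allene. C4-N6 drops to a single bond, and N6 then holds both its hydrogen and the cyano group. The reacting atoms C1, C8, C4 and N6 form a ring of four atoms at the transition state.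

What would one expect from the structures alone? The forecaster reasoned that the linear cyano carbon could bridge C8 and N6 more easily than an alkyl group could. It reasoned that a four-membered passage should nonetheless be costly, and that the swap of conjugated double bonds for cumulated ones should cost energy as well. The forecaster expected the barrier to be high for these reasons. The forecaster thought that the old carbon-carbon bond must loosen so that the nitrogen could reach the cyano carbon, and it therefore expected C8-C1 to change before N6-C1. The forecaster judged the step to be energetically costly, and it expected the transition state to lie past the midpoint of the path for that reason. It pictured a single passage, in which no intermediate would appear.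

Now the path itself, from the reactant end to the product end. Two conventions come in front of the numbers: the level is B3LYP-D3(BJ)/def2-SVP in the gas phase and the energies are given in electronic energy, unless something else is named; a barrier is counted from the minimum at the reactant end of the path. Further, the charges are IAO charges and the bond orders are of Wiberg's kind, in the IAO basis.

The thing to look at near the start is the distance from N6 to the cyano carbon, beside the bond that still ties C1 to C8: at 1% of the stretch of the path in which the bonds change the electronic energy at B3LYP-D3(BJ)/def2-SVP in the gas phase is 24.5 kcal/mol above the minimum at the reactant end of the path, with N6-C1 at 2.11 Å (bond order 0.09), C8-C1 at 1.48 Å (1.04).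

Where does the top of the path lie? In the calculation, the transition state comes at 62% of the stretch of the path in which the bonds change. There the molecule has to pay a barrier of 74.3 kcal/mol in electronic energy above the minimum at the reactant end of the path at B3LYP-D3(BJ)/def2-SVP in the gas phase. A single-point energy on the same geometry yields a barrier of 79.7 kcal/mol in electronic energy above the minimum at the reactant end of the path at ωB97M-V/def2-TZVP//B3LYP-D3(BJ)/def2-SVP in the gas phase. On the height, the blind forecast of 40.0 kcal/mol for the barrier in electronic energy above the minimum at the reactant end of the path at B3LYP-D3(BJ)/def2-SVP in the gas phase was 34.3 kcal/mol too low.

Beyond the top, the same two contacts of C1 are again what to look at: at 74% of the stretch of the path in which the bonds change the electronic energy at B3LYP-D3(BJ)/def2-SVP in the gas phase is 71.7 kcal/mol above the minimum at the reactant end of the path, with N6-C1 at 1.42 Å (bond order 1.00), C8-C1 at 1.97 Å (0.33).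

As to the position of the saddle point, the blind forecast that the transition state would be late holds: judged by how far the bond changes have come, the transition state is late. The forecast that the path would run in one stage holds: the path has a single stage. That leaves the sequence of the two bonds at C1: the forecast that C8-C1 would change before N6-C1 along the path has the numbers leaning against it: they put N6-C1 ahead, though not by enough on every measure for a firm call.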